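`Clc1ccccc1/[CH:6]=[CH:5]/[O:1][CH2:2][C:4]#[CH:8]>>Clc1ccccc1[C@@H:6]([CH:8]=[C:4]=[CH2:2])[CH:5]=[O:1]`

`c1ccc(O/[CH:6]=[CH:5]/[O:1][CH2:2][C:4]#[CH:8])cc1>>c1ccc(O[C@@H:6]([CH:8]=[C:4]=[CH2:2])[CH:5]=[O:1])cc1`

As drawn, from left to right, either reaction is a propargyl Claisen-type [3,3]-sigmatropic rearrangement to an allene.

One group separates the two structures: C6 carries a 2-chlorophenyl ring in the 2-chlorophenyl member and a phenoxy group, attached through its oxygen, in the phenoxy member. In the 2-chlorophenyl member the chlorine stands on the ring carbon next to the one bonded to C6. The rest of the two molecules is identical. Each is a propargyl vinyl ether: C6 is double-bonded to C5, C5 carries the ether oxygen O1, O1 is bonded to the methylene carbon C2, and C2 leads to the alkyne C4 and C8, with C8 as the terminal carbon. In both reactions C6-C8 forms and O1-C2 breaks. C5-O1 rises to a double bond, C2-C4 gains double-bond character, C6-C5 drops to a single bond, and C4-C8 drops to a double bond. C6, C5, O1, C2, C4 and C8 make up the ring of six atoms in the transition state. The changed group sits directly on C6, an atom that gains a bond. Each product is an aldehyde, with C5 as the carbonyl carbon, and an allene running through C8, C4 and C2. C6 is now a stereocentre that holds a hydrogen, C5, C8 and the changed group.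

No lower barrier is named where the two lie within 1.0 kcal/mol; electronic energy and the gas phase apply to every barrier here; the zero of both barriers is the reactant at its lowest located minimum; the energies at both levels rest on the geometries optimised at B3LYP-D3(BJ)/def2-SVP.

At B3LYP-D3(BJ)/def2-SVP the barrier is 27.1 kcal/mol for the 2-chlorophenyl member and 24.0 kcal/mol for the phenoxy member; the phenoxy member's is the lower by 3.1 kcal/mol.

The 2-chlorophenyl member comes to a barrier of 25.6 kcal/mol at B3LYP-D3(BJ)/def2-TZVP, the phenoxy member to one of 22.5 kcal/mol: the two lie 3.1 kcal/mol apart, and the phenoxy member has the lower barrier.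

Set against B3LYP-D3(BJ)/def2-SVP, B3LYP-D3(BJ)/def2-TZVP moves the 2-chlorophenyl member's barrier by -1.5 kcal/mol and the phenoxy member's by -1.5 kcal/mol: taken as the phenoxy member's barrier less the 2-chlorophenyl member's, the gap is -3.1 kcal/mol before the change and after, the same to the tenth.

Among 79 counted pairs that 54 reactions of the class form, the same change of level moves a barrier by 1.2 kcal/mol in the median and a pair's gap by 0.3 kcal/mol, sizes without sign; eight of ten gaps move by 0.4 kcal/mol or less; 64 of the pairs have a gap that is called at B3LYP-D3(BJ)/def2-SVP: at B3LYP-D3(BJ)/def2-TZVP the order is kept in 64 of these, turned round in none and too close to call in none; this pair is among those counted.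

Turning to a further pair of the class, carry the gap over from B3LYP-D3(BJ)/def2-SVP to B3LYP-D3(BJ)/def2-TZVP unchanged and allow 0.4 kcal/mol, which covers eight cases of ten; the barriers themselves move at least twice as far: 1.2 kcal/mol in the median against 0.3 kcal/mol; these numbers leave aside how near either level comes to the truth.

Here the gap moves by 0.0 kcal/mol, which is within the allowance of 0.4 kcal/mol; the pair's order holds: the phenoxy member has the lower barrier at B3LYP-D3(BJ)/def2-SVP and at B3LYP-D3(BJ)/def2-TZVP.

How often such an estimate holds was counted on some computed cases of the class; for further cases it may hold less often.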